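In `CC(=O)/[CH:6]=[CH:1]/[CH2:5][N:3]=[N+:8]=[N-:9]>>CC(=O)[C@@H:6]([CH:1]=[CH2:5])[N:9]=[N+:8]=[N-:3]`, the bond N9-C6 has to be made and the bond N3-C5 has to be broken. As drawn, from left to right, this step is a [3,3]-sigmatropic shift of an allylic azide (Winstein rearrangement).

The reactant is an open-chain molecule with a methyl ketone at one end and an azide group at the other. The carbonyl carbon of the ketone is attached to C6, and C6 is joined to C1 by a double bond, drawn trans. Each of these two alkene carbons bears one hydrogen. C1 is attached to the methylene carbon C5, and C5 carries N3, the azide nitrogen bonded to carbon. The azide group is drawn as the sequence N3, N8, N9, with two double bonds, a formal positive charge on N8 and a formal negative charge on the terminal N9. Six atoms take part in the change: N9, N8, N3, C5, C1 and C6, in that order along the chain, with N9 and C6 at its ends and N3-C5 at its middle. In the same step, C5-C1 rises to a double bond and C1-C6 drops to a single bond. The methyl and carbonyl groups stay as drawn. In the product, the azide group is attached through N9, and the formal negative charge stands on the terminal N3, while N8 keeps the formal positive charge. C5 is now a terminal methylene carbon of a vinyl group. C6 bears that vinyl group, the azide group, the acetyl group and one hydrogen, and is drawn as a stereocentre.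

Counted from the reactant at its lowest located minimum: electronic energies, gas phase, geometries from B3LYP-D3(BJ)/def2-SVP throughout. This step's barrier is 26.0 kcal/mol at B3LYP-D3(BJ)/def2-SVP and 24.0 kcal/mol at B3LYP-D3(BJ)/def2-TZVP: it moves by -2.0 kcal/mol. Of its class 46 steps are computed alike: for them that move has a median of -2.2 kcal/mol, and eight of ten lie between -2.6 kcal/mol and -1.6 kcal/mol: this step lies inside that span. Add the class's median to a barrier at B3LYP-D3(BJ)/def2-SVP: in eight of ten or more of these steps the sum lay within 0.6 kcal/mol of the barrier at B3LYP-D3(BJ)/def2-TZVP; on a next step of the class allow for as much. On this step itself 26.0 kcal/mol with the median added gives 23.8 kcal/mol, 0.2 kcal/mol from the 24.0 kcal/mol at B3LYP-D3(BJ)/def2-TZVP: within that allowance; without the median added the miss is 2.0 kcal/mol; this step is one of the 46 steps counted.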